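`O=[S@@:3](c1ccc(OC(F)(F)F)cc1)[O:7][CH2:6][CH:5]=[CH2:1]`

As drawn, the sulfur atom S3 of the reactant carries three groups: an oxo oxygen, an aryl ring with a trifluoromethoxy group at the ring position opposite S3, and O7, which links S3 to an allyl chain. That chain runs from the methylene carbon C6, bonded to O7, through C5 to the terminal methylene carbon C1, and the double bond lies between C5 and C1. Along the chain, C1 stands four bonds from S3. The reaction as drawn is `O=[S@@:3](c1ccc(OC(F)(F)F)cc1)[O:7][CH2:6][CH:5]=[CH2:1]>>O=[S@:3](c1ccc(OC(F)(F)F)cc1)([CH2:1][CH:5]=[CH2:6])=[O:7]`. The step drawn here, read from left to right, is a [2,3] rearrangement of an allyl sulfinate to an allyl sulfone. On the right-hand side, C1 is bonded to S3, C6 has become the terminal methylene carbon of the double bond, and O7 is a second oxo oxygen on S3. The aryl ring and the original oxo oxygen stay on S3 on both sides. Reading the two drawings against each other, C1-S3 forms and C6-O7 breaks, while C1-C5 drops to a single bond, C5-C6 rises to a double bond and O7-S3 rises to a double bond. The atoms S3, O7, C6, C5 and C1 form a ring of five atoms at the transition state.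

Throughout, bond orders are Wiberg bond orders in the IAO basis. In the calculation, energies are given in electronic energy at B3LYP-D3(BJ)/def2-SVP in the gas phase, unless something else is named, and a barrier is counted from the minimum at the reactant end of the path. Two atom pairs are in view along the path, C1 with S3 and C6 with O7: 2% into the stretch of the path in which the bonds change, the electronic energy at B3LYP-D3(BJ)/def2-SVP in the gas phase stands at 18.7 kcal/mol above the minimum at the reactant end of the path; C1-S3 is 2.71 Å long (bond order 0.04), C6-O7 is 1.52 Å long (0.88). Where does the transition state lie? The transition state lies at 36% of the stretch of the path in which the bonds change. The climb to it comes out as a barrier in electronic energy above the minimum at the reactant end of the path at B3LYP-D3(BJ)/def2-SVP in the gas phase that comes to 34.4 kcal/mol. Beside it stands a barrier in electronic energy above the minimum at the reactant end of the path at ωB97M-V/def2-TZVP//B3LYP-D3(BJ)/def2-SVP in the gas phase that comes to 35.0 kcal/mol. How far have the two bonds come at this saddle point? The two forming and breaking bonds have made 45% of their change in bond order at the transition state, on average: by that measure (under 40% early, over 60% late) it is central; where it lies on the way, in per cent of the stretch, is another measure. Do C1-S3 and C6-O7 change together or one after the other? Along the path C1-S3 lags behind C6-O7. The path runs in one stage. Again the bonds to read are C1-S3 and C6-O7: 52% into the stretch of the path in which the bonds change, the electronic energy at B3LYP-D3(BJ)/def2-SVP in the gas phase stands at 32.0 kcal/mol above the minimum at the reactant end of the path; C1-S3 is 2.42 Å long (bond order 0.34), C6-O7 is 2.24 Å long (0.20). At 52% of that stretch the path is not yet at its end: the energy there lies 29.9 kcal/mol above the minimum at the product end of the path. The step as a whole has a reaction energy of 2.1 kcal/mol in electronic energy between the minima at the two ends of the path at B3LYP-D3(BJ)/def2-SVP in the gas phase. A basis as small as def2-SVP describes oxidised sulfur poorly. B3LYP-D3(BJ)/def2-SVP puts this step's reaction energy too high: on the same geometries ωB97M-V/def2-TZVP gives -12.3 kcal/mol. In electronic energy the step is therefore downhill, not uphill.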